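The structures as drawn, `C/[CH:8]=[CH:2]/[CH2:3][O:6]/[CH:7]=[CH:4]\c1ccc(F)cc1>>C[C@@H:8]([CH:2]=[CH2:3])[C@H:4](c1ccc(F)cc1)[CH:7]=[O:6]`, place a methyl group on C8 and a fluorophenyl group on C4. C8 is double-bonded to C2, and C2 is joined to the methylene carbon C3, which is bonded to the ether oxygen O6. On the other side of O6, C7 is double-bonded to C4, and the fluorophenyl group stands cis to O6 across that double bond.

As drawn, from left to right, this step is a Claisen-type [3,3]-sigmatropic rearrangement of an allyl vinyl or allyl aryl ether, sulfide or amine.

C4-C8 forms and O6-C3 breaks. C7-O6 rises to a double bond and C3-C2 rises to a double bond. C4-C7 drops to a single bond and C2-C8 drops to a single bond. At the saddle point the six atoms of the ring lie roughly as in the chair form of cyclohexane.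

The forecaster reasoned that two pi bonds would reorganize and that a strong carbon-oxygen bond would break while the new carbon-carbon bond would still be long. The methyl group on C8 was expected to add some resistance at the forming bond. The fluorophenyl group on C4 should stabilize the partial charge and radical character developing at that carbon. The forecaster thought that the cis aryl group would burden the reactant and that this burden would ease as C4 pyramidalizes. The forecaster concluded that the barrier should lie somewhat below that of an unsubstituted allyl vinyl ether.

The forecaster expected a downhill step because a carbon-oxygen double bond would replace a carbon-carbon double bond and a new sigma bond would replace the weaker allylic ether bond. The forecaster argued that the product would lose the conjugation of the aryl ring with the enol double bond. It also reasoned that an internal disubstituted alkene would give way to a terminal vinyl group. A methyl, an aryl and a formyl group would gather on two adjacent carbons. These losses should trim the energy released.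

For the energies that follow, unless something else is named, barriers are counted from the reactant at its lowest located minimum and given in electronic energy, in the gas phase, at ωB97M-V/def2-TZVP//B3LYP-D3(BJ)/def2-SVP. The calculation arrives at a barrier that comes to 30.1 kcal/mol above the reactant at its lowest located minimum, in electronic energy at ωB97M-V/def2-TZVP//B3LYP-D3(BJ)/def2-SVP in the gas phase. The blind forecast of 27.0 kcal/mol for the barrier in electronic energy above the reactant at its lowest located minimum at ωB97M-V/def2-TZVP//B3LYP-D3(BJ)/def2-SVP in the gas phase lies 3.1 kcal/mol under the calculated value.

The same structures can be evaluated at other levels: on the geometries optimised at B3LYP-D3(BJ)/def2-SVP, the saddle point's and those of the minima on both sides, the barrier in electronic energy above the reactant at its lowest located minimum in the gas phase comes to 23.4 kcal/mol at B3LYP-D3(BJ)/def2-SVP, 30.9 kcal/mol at M06-2X/6-31G(d), 30.9 kcal/mol at ωB97X-D/def2-SVP, 30.2 kcal/mol at ωB97X-D/def2-TZVP and 30.1 kcal/mol at ωB97M-V/def2-TZVP. Set against the level of the geometries, the values separate as follows. In electronic energy in the gas phase, the change from B3LYP-D3(BJ)/def2-SVP to M06-2X/6-31G(d)//B3LYP-D3(BJ)/def2-SVP raises the barrier, counted from the reactant at its lowest located minimum, by 7.5 kcal/mol. Likewise, in electronic energy in the gas phase, the change from B3LYP-D3(BJ)/def2-SVP to ωB97X-D/def2-SVP//B3LYP-D3(BJ)/def2-SVP raises the barrier, counted from the reactant at its lowest located minimum, by 7.5 kcal/mol. In the same way, in electronic energy in the gas phase, the change from B3LYP-D3(BJ)/def2-SVP to ωB97X-D/def2-TZVP//B3LYP-D3(BJ)/def2-SVP raises the barrier, counted from the reactant at its lowest located minimum, by 6.8 kcal/mol.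

The step leads to a -12.5 kcal/mol reaction energy between the minima at the two ends of the path, in electronic energy at ωB97M-V/def2-TZVP//B3LYP-D3(BJ)/def2-SVP in the gas phase. The same path also carries a -9.3 kcal/mol reaction energy between the minima at the two ends of the path, in electronic energy at B3LYP-D3(BJ)/def2-SVP in the gas phase. Beside these stands a -13.7 kcal/mol reaction energy between the reactant and the product, each at its lowest located minimum, in electronic energy at ωB97M-V/def2-TZVP//B3LYP-D3(BJ)/def2-SVP in the gas phase. The blind forecast of -15.0 kcal/mol for the reaction energy in electronic energy between the reactant and the product, each at its lowest located minimum at ωB97M-V/def2-TZVP//B3LYP-D3(BJ)/def2-SVP in the gas phase lies 1.3 kcal/mol under the calculated value and counts as a hit.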